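`[CH:3]#[N+:4][CH2-:9].O=C(c1ccco1)[CH:5]=[CH2:8]`

Bonds to make here: C3-C5 forms and C9-C8 forms, and C5-C8 drops to a single bond. The whole change on the labelled atoms is `[CH:3]#[N+:4][CH2-:9].O=C(c1ccco1)[CH:5]=[CH2:8]>>O=C(c1ccco1)[C@@H:5]1[CH:3]=[N:4][CH2:9][CH2:8]1`.

The first molecule, `[CH:3]#[N+:4][CH2-:9]`, is a chain of three heavy atoms and nothing else. C3 carries one hydrogen and, as drawn, a triple bond to N4. N4 has the formal positive charge and two neighbours, C3 and C9. C9 is a methylene end with the formal negative charge. Hydrogen is the one substituent on this chain.

The second molecule, `O=C(c1ccco1)[CH:5]=[CH2:8]`, is a vinyl ketone. Its carbon-carbon double bond runs between C5 and C8. C8 is a bare methylene end with two hydrogens. C5 carries one hydrogen and the carbonyl carbon of the ketone. The other side of that carbonyl holds a furan ring, attached at the ring carbon next to the furan oxygen. The acyl group therefore sits directly on a reacting atom, and the furan is tied to it through the carbonyl carbon.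

The product, `O=C(c1ccco1)[C@@H:5]1[CH:3]=[N:4][CH2:9][CH2:8]1`, is a cyclic imine. It has a five-membered ring of one nitrogen and four carbons. Going round from C5, the ring atoms are C3, N4, C9 and C8, and C8 is bonded back to C5. C3 keeps its hydrogen and is double-bonded to N4 as drawn, which gives the ring its imine unit. C9 and C8 end up as adjacent methylene groups. The ketone stays whole on C5, which is now a ring carbon with one hydrogen, drawn as a stereocentre, directly next to the imine carbon C3. The furan stays attached to that carbonyl, its ring drawn the same as in the reactant.

A card of this reaction's class is counted over 36 reactions that we have computed ourselves, each with a path that joins its two ends; each is, as drawn, a 1,3-dipolar cycloaddition of a nitrile ylide to an alkene; all of them are computed here along the path that bonds the substituted carbon of the alkene to the nitrile carbon of the dipole, and pair a nitrile ylide with a 1,1-disubstituted alkene or a monosubstituted alkene. A barrier counts from the separated molecules; all energies are electronic, at ωB97M-V/def2-TZVP//B3LYP-D3(BJ)/def2-SVP in the gas phase. The card's median barrier is 4.7 kcal/mol, and eight of ten of its barriers lie between 0.2 kcal/mol and 10.2 kcal/mol. How far such an estimate carries, the members show: left out in turn and given the median of the others, they are missed by 3.7 kcal/mol on the mean; for 22% of them the estimate lies within two kcal/mol. This reaction's own estimate, made without it, is 4.9 kcal/mol. The barrier from the calculation itself is 0.1 kcal/mol. Against the card's middle eight tenths this barrier lies at the span's lower edge. At 4.8 kcal/mol too high, the estimate's miss is larger than the card's mean error of 3.7 kcal/mol. At the saddle point, for C3-C5 eight of ten of the card's reactions have 2.39 Å to 2.56 Å, the card estimates 2.48 Å, and the calculation gives 2.54 Å; for C9-C8 eight of ten of the card's reactions have 2.36 Å to 2.51 Å, the card estimates 2.44 Å, and the calculation gives 2.38 Å. The saddle point is early, judged by how far the bond changes have come.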